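I start where the forecaster started. It saw the structures and the bonds that change. It saw no number of the calculation, no length and no energy. So I lay out what it had in front of it.

The step as drawn is `[CH2:9]=[O+:7][O-:8].CSc1ccc([CH:2]=[CH2:6])cc1>>CSc1ccc([C@H:2]2[CH2:9][O:7][O:8][CH2:6]2)cc1`.

As drawn, from left to right, this step is a 1,3-dipolar cycloaddition of a carbonyl oxide to an alkene.

I fix the names now: partner A is `[CH2:9]=[O+:7][O-:8]`, which bears O7, O8 and C9, and partner B is `[CH2:6]=[CH:2]c1ccc(SC)cc1`, which bears C2 and C6.

I read partner A. C9 is a methylene end, drawn double to O7. O7 bears a formal plus and O8 a formal minus. I read partner B. A vinyl group stands on a benzene ring, with the methylthio group para to it. C2 is the ring-bound alkene carbon. C6 is the terminal methylene.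

Two bonds form, C9-C2 and O8-C6. C9-O7 drops to a single bond, and so does C2-C6. The product holds a five-membered ring with two adjacent oxygens. That much is plain from the drawing.

Now I follow the forecaster's reasoning. The forecaster reasoned that O8 would carry the negative charge and that C9 would be the electrophilic end. It reasoned that the methylthio group should make C6 the nucleophilic end and let C2 bear positive character. The forecaster judged the dipole very reactive toward such an alkene, so the barrier should be low. The forecaster expected O8-C6 to be well advanced, between the nucleophilic terminus and the negatively polarized oxygen. It expected C9-C2 to trail at a greater distance. It reasoned that a low barrier and a strongly exothermic ring formation should place the transition state early.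

I commit to that as the thing to test, and I turn to the calculation.

Energy comes next. The level is ωB97M-V/def2-TZVP//B3LYP-D3(BJ)/def2-SVP in the gas phase and the energies are given in electronic energy, unless something else is named; a barrier is counted from the separated molecules.

I take the complex as my starting point here. The climb from it comes out as a 3.8 kcal/mol barrier in electronic energy above the complex of the two partners at ωB97M-V/def2-TZVP//B3LYP-D3(BJ)/def2-SVP in the gas phase.

Now I step back to the separated molecules. The same saddle point carries a -3.6 kcal/mol barrier in electronic energy above the separated molecules at ωB97M-V/def2-TZVP//B3LYP-D3(BJ)/def2-SVP in the gas phase.

The blind forecast of 4.0 kcal/mol for the barrier in electronic energy above the separated molecules at ωB97M-V/def2-TZVP//B3LYP-D3(BJ)/def2-SVP in the gas phase lies 7.6 kcal/mol over the calculated value.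

The separated molecules first bind to a complex that lies 7.4 kcal/mol below them; the saddle point lies above that complex and below the separated molecules: hence the minus sign.

What about the far side of the step? The calculation has a reaction energy in electronic energy between the separate, relaxed molecules of the two sides at ωB97M-V/def2-TZVP//B3LYP-D3(BJ)/def2-SVP in the gas phase that comes to -68.8 kcal/mol.

Back to the saddle point, and to what the partners pay to reach it. The electronic distortion energy of partner A at B3LYP-D3(BJ)/def2-SVP in the gas phase, 3.6 kcal/mol, is larger than that of partner B, 2.1 kcal/mol.

Against that cost I set an electronic interaction energy of -12.1 kcal/mol between the two distorted partners at the transition state at B3LYP-D3(BJ)/def2-SVP in the gas phase.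

I check that this is a true saddle point. The optimised structure has a single imaginary frequency of 214i cm-1.

Now the geometry, one bond at a time. I take the carbon-carbon bond. The computed structure has C9-C2 measuring 2.49 Å at the transition state.

The forecast of 2.50 Å for C9-C2 is 0.01 Å longer than the calculated value and counts as a hit.

I move to the carbon-oxygen bond. Here the structure shows O8-C6 measuring 2.30 Å.

The forecast of 2.02 Å for O8-C6 is 0.28 Å shorter than the calculated value.

For scale I turn to the product, with C9-C2 measuring 1.56 Å at the product end of the path and O8-C6 measuring 1.42 Å.

Lengths are one gauge. Bond orders are another, and I want both. The bond orders are of Wiberg's kind, in the IAO basis and the charges are IAO charges, at B3LYP-D3(BJ)/def2-SVP.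

The saddle point shows a C9-C2 bond order of 0.20 at the transition state and an O8-C6 bond order of 0.22.

The two drawn double bonds show a C9-O7 bond order of 1.43 and a C2-C6 bond order of 1.65.

I put the forming bonds on a scale from reactant to product. C9-C2 has covered 20% of the way to its product bond order, and O8-C6 has covered 22% of the way to its product bond order.

The vibration at the saddle point is my next check. Of the stretching of the two forming bonds in the imaginary mode, C9-C2 makes up 53%.

Its partner in that motion is the carbon-oxygen bond. Of the stretching of the two forming bonds in the imaginary mode, O8-C6 makes up 47%.

I compare the two bonds directly. At the transition state, O8-C6 and C9-C2 are about equally far along.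

What has moved between the partners by this point? Partner A has taken up 0.04 e of charge at the transition state, and partner B has given up 0.04 e of charge at the transition state.

One question remains, the position of the saddle point on the path. The two forming bonds have made 21% of their change in bond order on average at the transition state.

The blind forecast that the transition state would be early holds: the transition state is early.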